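`Cl[C:1]#[N+:5][N-:6]c1ccccc1.c1coc([C:9]#[CH:7])n1`

Student: When this nitrile imine meets this alkyne, which atoms end up bonded to which?

Tutor: Start with the groups at the reacting atoms. A chlorine atom sits on C1 and a phenyl ring on N6 of `Cl[C:1]#[N+:5][N-:6]c1ccccc1`, and an oxazole ring sits on C9 of `c1coc([C:9]#[CH:7])n1`, whose other alkyne carbon, C7, carries one hydrogen. The product side is `Cl[c:1]1[n:5][n:6](-c2ccccc2)[c:9](-c2ncco2)[cH:7]1`.

As drawn, from left to right, this step is a 1,3-dipolar cycloaddition of a nitrile imine to an alkyne.

Now look at each molecule in turn. In the nitrile imine, C1 is triply bonded to N5, which carries a formal positive charge, and N5 is bonded to N6, which carries a formal negative charge. The oxazole ring is attached to C9 through its ring carbon between the ring oxygen and the ring nitrogen. The product is a pyrazole, a five-membered ring made of C1, N5, N6, C9 and C7.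

Two bonds form. The new bond C1-C7 joins the chlorine-bearing carbon to the hydrogen-bearing end of the alkyne. The new bond N6-C9 joins the phenyl-bearing nitrogen to the oxazole-bearing carbon, which places the phenyl and oxazole rings on neighbouring ring atoms. On the reactant side, C1-N5 and C7-C9 are drawn as triple bonds; on the product side, each is a ring bond of the pyrazole. The formal charges on N5 and N6 are gone as well.

One set of geometries, optimised at B3LYP-D3(BJ)/def2-SVP, serves both levels; electronic energies in the gas phase are used throughout; reaction energies are differences between the separate, relaxed molecules of the two sides.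

From B3LYP/def2-SVP to B3LYP-D3(BJ)/def2-SVP this step's reaction energy goes from -105.7 kcal/mol to -113.7 kcal/mol: a shift of -8.0 kcal/mol.

Within the class, over 384 counted steps, the median shift is -7.7 kcal/mol, with eight of ten between -9.7 kcal/mol and -5.3 kcal/mol; among those counted, this step lies inside that span.

For a further step in this class, the estimate of the reaction energy at B3LYP-D3(BJ)/def2-SVP is the value at B3LYP/def2-SVP less 7.7 kcal/mol; the margin is 2.4 kcal/mol, as far as that span reaches from the median; it is the shift's spread that the margin measures: how near either level comes to the true value is another matter.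

Worked on this step, -105.7 kcal/mol less 7.7 kcal/mol makes -113.4 kcal/mol; at B3LYP-D3(BJ)/def2-SVP the calculation gives -113.7 kcal/mol; the difference, 0.3 kcal/mol, is inside the margin.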